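The carbons of the reacting ring carry their atom labels in the reaction as drawn: `C[C:3]1=[CH:1][CH2:4][CH:9]=[C:6](c2ccc(Cl)cc2)[CH2:5]1>>C[c:3]1[cH:1][cH:4][cH:9][c:6](-c2ccc(Cl)cc2)[cH:5]1.[H][H]`. As drawn, from left to right, this step is a loss of dihydrogen from a cyclohexa-1,4-diene to an arene. One bond forms, H4-H5, between two hydrogens that start on separate ring carbons. Two bonds break, H4-C4 and C5-H5.

Where do these two hydrogens start out? The diene `C[C:3]1=[CH:1][CH2:4][CH:9]=[C:6](c2ccc(Cl)cc2)[CH2:5]1` is a six-membered carbon ring with two ring double bonds, C1-C3 and C6-C9, and two ring methylene carbons, C4 and C5. H4 is one of the two hydrogens on C4, and H5 is one of the two on C5. Going round the ring from C4, the atoms run C1, C3, C5, C6, C9 and back to C4, so C4 and C5 stand three bonds apart along either arc.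

What stays behind on those two carbons? C4 and C5 each keep one hydrogen, and each ends up as a ring carbon of the arene `Cc1cccc(-c2ccc(Cl)cc2)c1` with that one hydrogen on it. The departing pair leaves as the molecule `[H][H]`.

What becomes of the ring bonds? In the diene, C4-C1, C4-C9, C3-C5 and C5-C6 are drawn single, and C1-C3 and C6-C9 are drawn double. In the arene all six are drawn as bonds of one arene ring. No carbon-carbon bond forms or breaks, and the carbon skeleton stays as it is.

What does this step bear at its reacting atoms? Neither C4 nor C5 carries any group beyond its hydrogens. C3 carries a methyl group and C6 carries a para-chlorophenyl group. Both C3 and C6 are bonded to C5, so C5 stands between the two substituted ring carbons. C4 has C1 and C9 as neighbours, and each of these bears one hydrogen. The chlorine sits on the second ring, para to the bond that joins that ring to C6. In the product the methyl group and the aryl ring stand meta to each other, with C5 between them.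

Where on the path between its two ends does the saddle point of this step stand?

How far a bond has come means the share that it has made of its change in Wiberg bond order between the path's two ends; energies are electronic, at B3LYP-D3(BJ)/def2-SVP, in the gas phase, counted from the minimum at the reactant end of the path. 46.2 kcal/mol up to the saddle point, -1.7 kcal/mol from end to end of the path. The saddle point in numbers: H4-H5 1.03 Å (bond order 0.43), H4-C4 1.51 Å (bond order 0.45) and C5-H5 1.50 Å (bond order 0.46).

48%: so far, on the mean, the three forming and breaking bonds have come at the saddle point; over 45 steps of the class, computed alike, the median is 47%, and the middle eight tenths run from 46% to 48%: this step lies at the upper edge of that span, within a point of its end. Cut in two at their median reaction energy, -3.4 kcal/mol, these steps part so: the more downhill half has its saddle points at a median of 46%, the other half at 48%: in this class the bonds have come less far at the saddle points of the more downhill steps; this step is of the less downhill half. Its class beside two others computed alike, in the order of their median reaction energies; each gives that median and the median of how far the bonds have come at the saddle points: a 1,3-dipolar cycloaddition of a nitrile imine to an alkyne, 149 steps: -107.9 kcal/mol, 15%; a 1,3-dipolar cycloaddition of a diazo compound to an alkene, 657 steps: -23.3 kcal/mol, 34%; this step's class, 45 steps: -3.4 kcal/mol, 47%. On a next step of this step's class allow for one point to either side of the class's median: eight of ten or more of its steps lie within that; less far the more downhill that next step is. At the more reliable ωB97M-V/def2-TZVP the median reaction energy for the 1,3-dipolar cycloaddition of a diazo compound to an alkene would be about -31 kcal/mol in place of -23.3 kcal/mol.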